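Before any energy is quoted, what do the drawn structures say? In the reactant `COC[C@@H:8](C)[C:2]#[N:4]` the stereocentre C8 carries a methyl group, a methoxymethyl arm, a hydrogen and the cyano group, joined to it through the carbon C2. C2 is triply bonded to N4, and N4 has no other neighbour. In the product `COC[C@@H:8](C)[N+:4]#[C-:2]` the same two atoms are still triply bonded to each other, but the unit is attached by its other end: N4 is now bonded to C8 and bears a formal positive charge, while C2 is terminal and bears a formal negative charge. The methyl group and the ether arm are drawn unchanged.

What has to happen, then? The bond C8-C2 breaks, and the bond C8-N4 forms. No further bond is made or broken in this step.

The sceptic's questions come next. How high is the saddle point between these two minima? How much of that number belongs to the level chosen? Every such number needs its convention stated, and here barriers are counted from the minimum at the reactant end of the path; unless something else is named they are given in electronic energy, in the gas phase, at B3LYP-D3(BJ)/def2-SVP. The saddle point and the minima on both sides of it were optimised at B3LYP-D3(BJ)/def2-SVP; every other level named below is a single point on those geometries.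

What does the geometry's own level say about the step? The search for the saddle point ends with a barrier in electronic energy above the minimum at the reactant end of the path at B3LYP-D3(BJ)/def2-SVP in the gas phase that comes to 62.2 kcal/mol. The two minima are separated by a reaction energy of 18.6 kcal/mol in electronic energy between the minima at the two ends of the path at B3LYP-D3(BJ)/def2-SVP in the gas phase.

What does the dispersion term contribute? Leaving it out yields a barrier in electronic energy above the minimum at the reactant end of the path at B3LYP/def2-SVP//B3LYP-D3(BJ)/def2-SVP in the gas phase that comes to 62.6 kcal/mol. Stated as a difference, at B3LYP-D3(BJ)/def2-SVP, in electronic energy, the D3(BJ) dispersion term moves the barrier, counted from the minimum at the reactant end of the path, by 0.4 kcal/mol, which counts as about the same. For the two ends of the path this level has a reaction energy of 18.9 kcal/mol in electronic energy between the minima at the two ends of the path at B3LYP/def2-SVP//B3LYP-D3(BJ)/def2-SVP in the gas phase.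

What remains is the third level in the set. The single points there give a barrier in electronic energy above the minimum at the reactant end of the path at M06-2X/def2-TZVP//B3LYP-D3(BJ)/def2-SVP in the gas phase that comes to 57.8 kcal/mol, and the isomers are separated by a reaction energy of 18.8 kcal/mol in electronic energy between the minima at the two ends of the path at M06-2X/def2-TZVP//B3LYP-D3(BJ)/def2-SVP in the gas phase. How does that barrier stand against the one found at the geometry's own level? Here in electronic energy in the gas phase, the change from B3LYP-D3(BJ)/def2-SVP to M06-2X/def2-TZVP//B3LYP-D3(BJ)/def2-SVP lowers the barrier, counted from the minimum at the reactant end of the path, by 4.4 kcal/mol.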